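What stands on the reacting atoms? The step as drawn is `CN(C)C(=O)[c:9]1[cH:6][cH:13][cH:4][c:3]([O:11][CH2:1][CH:5]=[CH2:8])[cH:12]1>>CN(C)C(=O)[C:9]1=[CH:12][C:3](=[O:11])[C@@H:4]([CH2:8][CH:5]=[CH2:1])[CH:13]=[CH:6]1`. O11 links the ring carbon C3 to the allyl chain C1, C5, C8. C4, a ring neighbour of C3, carries one hydrogen. The dimethylamide group stands on C9, which is joined to C12, the other ring neighbour of C3. Which bonds must change? C4-C8 forms and O11-C1 breaks, while C3-O11 rises to a double bond, C1-C5 rises to a double bond and C5-C8 drops to a single bond. The ring is aromatic as drawn in the reactant and is aromatic no longer in the product. As drawn, from left to right, this step is a Claisen-type [3,3]-sigmatropic rearrangement of an allyl vinyl or allyl aryl ether, sulfide or amine.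

How high should such a climb be? The forecaster reasoned that the step must partly disrupt the aromatic sextet while the new carbon-carbon bond is still forming. The forecaster expected the amide group to change the barrier only slightly. And where should the step end? The forecaster reasoned that the new carbon-carbon bond and the carbonyl group should favour the product, but that the lost aromatic stabilization should nearly cancel this. Conjugation of the product ring with the amide was thought to recover a little.

What has to be settled before any number can be read? Unless something else is named, barriers are counted from the reactant at its lowest located minimum and given in electronic energy, in the gas phase, at ωB97M-V/def2-TZVP//B3LYP-D3(BJ)/def2-SVP. How high is the saddle point, then? The step faces a barrier that comes to 40.6 kcal/mol in electronic energy above the reactant at its lowest located minimum at ωB97M-V/def2-TZVP//B3LYP-D3(BJ)/def2-SVP in the gas phase. The blind forecast of 33.0 kcal/mol for the barrier in electronic energy above the reactant at its lowest located minimum at ωB97M-V/def2-TZVP//B3LYP-D3(BJ)/def2-SVP in the gas phase came out 7.6 kcal/mol too low.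

Is a bare electronic energy enough? Zero-point energy is the vibrational energy that a molecule keeps even in its lowest vibrational state. With that term counted, the step has a barrier that comes to 39.0 kcal/mol in electronic energy with zero-point energy above the reactant at its lowest located minimum at ωB97M-V/def2-TZVP//B3LYP-D3(BJ)/def2-SVP in the gas phase. Next comes a barrier that comes to 38.7 kcal/mol in enthalpy above the reactant at its lowest located minimum at ωB97M-V/def2-TZVP//B3LYP-D3(BJ)/def2-SVP in the gas phase. What of free energy? The harmonic treatment yields a barrier that comes to 39.7 kcal/mol in free energy (harmonic, 1 atm) above the reactant at its lowest located minimum at ωB97M-V/def2-TZVP//B3LYP-D3(BJ)/def2-SVP in the gas phase. How far does that kind of energy move the count? At B3LYP-D3(BJ)/def2-SVP in the gas phase, free energy (harmonic, 1 atm) in place of electronic energy moves the barrier, counted from the reactant at its lowest located minimum, by 0.9 kcal/mol: the two values count as about the same. And how much hangs on the low modes? The calculation reaches a barrier that comes to 39.5 kcal/mol in free energy (low modes after Grimme, 1 atm) above the reactant at its lowest located minimum at ωB97M-V/def2-TZVP//B3LYP-D3(BJ)/def2-SVP in the gas phase. Does the standard state matter? The same treatment has a barrier that comes to 39.5 kcal/mol in free energy (low modes after Grimme, 1 M) above the reactant at its lowest located minimum at ωB97M-V/def2-TZVP//B3LYP-D3(BJ)/def2-SVP in the gas phase.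

From where is the climb counted? So far the count began at the reactant at its lowest located minimum. The path itself begins at a minimum of its own, and from there the step has a barrier that comes to 40.4 kcal/mol in electronic energy above the minimum at the reactant end of the path at ωB97M-V/def2-TZVP//B3LYP-D3(BJ)/def2-SVP in the gas phase.

Where does the step lead? The path carries a reaction energy of 11.9 kcal/mol in electronic energy between the minima at the two ends of the path at ωB97M-V/def2-TZVP//B3LYP-D3(BJ)/def2-SVP in the gas phase. The same path has a reaction energy of 13.7 kcal/mol in electronic energy between the minima at the two ends of the path at B3LYP-D3(BJ)/def2-SVP in the gas phase. The step shows a reaction energy of 9.5 kcal/mol in electronic energy between the reactant and the product, each at its lowest located minimum at ωB97M-V/def2-TZVP//B3LYP-D3(BJ)/def2-SVP in the gas phase. The blind forecast of 2.0 kcal/mol for the reaction energy in electronic energy between the reactant and the product, each at its lowest located minimum at ωB97M-V/def2-TZVP//B3LYP-D3(BJ)/def2-SVP in the gas phase came out 7.5 kcal/mol too low.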